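Aryl rings and trifluoromethyl groups sit beside the moving bond in all three molecules of this discussion, and each case opens with those neighbours. Behind coordinates and energies stands a neural network potential, OrbMol v2.

`CS(=O)(=O)c1cccc(-c2cc[c:6](-[c:1]3cc(C(F)(F)F)[n:4][n:2]3-[c:5]3[c:3](C(F)(F)F)ccc[cH:8]3)s2)c1`, compound P, joins a pyrazole ring to a benzene ring through N2-C5. Next to the axis of compound P, C1 bears an aryl ring, N4 is bare, C3 bears a trifluoromethyl group and C8 bears a hydrogen. That aryl ring is a thiophene attached through C6, and its far side carries a benzene ring with a methylsulfonyl group. The step, each time, is the passage of two linked aromatic rings through a common plane. Going through the plane brings C1 of compound P past C8 and N4 past C3. The twist about N2-C5 of compound P reads 1° at the transition state, against about 70° at the start and about 70° at the end. Where C1 of compound P passes C8, C6···H8 closes to 2.20 Å at the saddle point. A turn about C6-C1 of compound P comes with the motion.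

`FC(F)(F)[c:16]1ccc[cH:10][c:12]1-[n:17]1[c:11]([CH3:15])c(CNC2CCCCC2)c[c:13]1-[c:9]1ccc(Cl)cc1`, compound Q, joins a pyrrole ring to a benzene ring through N17-C12, again a nitrogen-carbon axis. Of the four atoms beside the axis of compound Q, C11 bears a methyl group, C13 bears an aryl ring, C16 bears a trifluoromethyl group and C10 bears a hydrogen. The aryl ring on C13 is a benzene ring attached through C9, with chlorine opposite C9, and the remaining substituted pyrrole carbon holds a methylene link to a cyclohexylamino group. Going through the plane brings C11 of compound Q past C10 and C13 past C16. At the saddle point the twist of one ring against the other of compound Q comes to 19°; it is about 80° at the start and about 80° at the end. Where C11 of compound Q passes C10, the nearest approach is H15···H10 at 1.98 Å. A turn about C13-C9 of compound Q comes with the motion.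

`FC(F)([F:19])[c:22]1nc(-c2ccccn2)n[cH:18][c:23]1-[c:20]1[n:21]nn[n:24]1-[c:25]1ccc(Cl)cc1`, compound R, has a carbon-carbon axis instead, joining a pyrimidine ring to a tetrazole ring. Around C23-C20 of compound R, N24 bears an aryl ring, N21 is bare, C22 bears a trifluoromethyl group and C18 bears a hydrogen. The aryl ring on N24 is a benzene ring attached through C25, with chlorine opposite C25, and the pyrimidine carries a pyridine ring on the carbon between its two nitrogens. At the transition state C22 of compound R faces N21 and C18 faces N24. At the transition state the twist about C23-C20 of compound R comes to 0°; it is about 65° at the start and about 65° at the end. Where C22 of compound R passes N21, the nearest approach is F19···N21 at 2.75 Å. A turn about N24-C25 of compound R comes with the motion. The potential approximates ωB97M-V with def2-TZVPD.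

How do the three barriers rank? The measure is gas-phase electronic energy, from the starting minimum. The calculation gives a climb of 11.6 kcal/mol to the saddle point for compound P and a 36.9 kcal/mol barrier for compound Q. The third path takes a barrier of 6.5 kcal/mol for compound R. Each barrier comes from one starting conformer only. End minus start of compound P comes to 0.3 kcal/mol, and the two count as level. Each molecule has one located saddle point here, and more may exist. The end minus the start of compound Q is 0.3 kcal/mol, too little to call one the lower. From the lowest barrier to the highest the order is compound R, compound P, compound Q. End minus start of compound R comes to 0.1 kcal/mol, and the two count as level. These molecules differ in more than the groups next to the axis.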